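How does boron get onto one carbon of acetylene and chlorine onto the other, and how high is the climb?

Good, let us start with what the drawing holds: `[CH:1]#[CH:9].c1ccc2c(c1)O[B:5]([Cl:7])O2>>c1ccc2c(c1)O[B:5](/[CH:1]=[CH:9]\[Cl:7])O2`. In the alkyne, C1 and C9 share a triple bond, and each carries one hydrogen and nothing else. B5 sits in the other molecule. It carries Cl7 and two oxygen atoms, and those oxygens tie it into a ring fused to a benzene ring. Two bonds form, C1-B5 and C9-Cl7, and B5-Cl7 breaks.

As drawn, from left to right, this step is a haloboration of an alkyne, boron and the halogen adding to one side over four centres.

What could one say from these structures alone? The forecaster expected the two oxygen atoms to give electron density into the empty orbital of boron, which should weaken its pull on the alkyne. It reasoned that acetylene would be a weak nucleophile. It concluded that the four-centre addition should be demanding. It expected the alkyne electrons to flow toward boron, so that C1-B5 would develop first, and it expected the chlorine transfer to come behind. The forecaster reasoned that a free vinyl cation or a zwitterion would be poorly stabilised on an unsubstituted alkyne, so it expected one stage through one transition state. It guessed a central transition state, with the bond changes roughly midway.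

Now to the calculation. Two conventions come with its numbers. Barriers are counted from the complex of the two partners; unless something else is named they are given in electronic energy, in the gas phase, at B3LYP-D3(BJ)/def2-SVP. The bond orders are of Wiberg's kind, in the IAO basis.

Where does the transition state lie? The transition state comes at 33% of the stretch of the path in which the bonds change. The blind forecast that the transition state would be central holds: judged by how far the bond changes have come at the transition state, 44% on average (under 40% early, over 60% late), the transition state is central; the per cent of the stretch says where it lies on the way, which is another measure.

Take the atoms C1, B5, C9 and Cl7 there: 33% into the stretch of the path in which the bonds change, the electronic energy at B3LYP-D3(BJ)/def2-SVP in the gas phase stands at 31.4 kcal/mol above the complex of the two partners; C1-B5 is 1.71 Å long (bond order 0.64), C9-Cl7 is 2.38 Å long (0.34), B5-Cl7 is 1.96 Å long (0.75). The calculation gives a 36.1 kcal/mol barrier in electronic energy above the complex of the two partners at ωB97M-V/def2-TZVP//B3LYP-D3(BJ)/def2-SVP in the gas phase. Beside it stands a 31.4 kcal/mol barrier in electronic energy above the complex of the two partners at B3LYP-D3(BJ)/def2-SVP in the gas phase. The blind forecast of 31.0 kcal/mol for the barrier in electronic energy above the complex of the two partners at B3LYP-D3(BJ)/def2-SVP in the gas phase was 0.4 kcal/mol too low, which counts as a hit.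

Do the bonds change together or one after the other? Along the path C9-Cl7 and B5-Cl7 change together. As for the sequence, the blind forecast that C1-B5 would change before C9-Cl7 along the path has the numbers leaning in its favour: at the transition state they put C1-B5 ahead, though not by enough on every measure for a firm call.

How many stages does the path have? The forecast that the path would run in one stage holds: the path has a single stage.

Then look to C9 and Cl7: 75% into the stretch of the path in which the bonds change, the electronic energy at B3LYP-D3(BJ)/def2-SVP in the gas phase stands at 0.0 kcal/mol above the complex of the two partners; C1-B5 is 1.56 Å long (bond order 0.94), C9-Cl7 is 1.77 Å long (0.99), B5-Cl7 is 2.49 Å long (0.16). At 75% of that stretch the path is not yet at its end: the energy there lies 19.7 kcal/mol above the minimum at the product end of the path. The step comes to a -19.7 kcal/mol reaction energy in electronic energy between the minima at the two ends of the path at B3LYP-D3(BJ)/def2-SVP in the gas phase.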